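In `Br[c:3]1nc[cH:4][n:6][n:8]1.COc1ccc(C[C:9]#[CH:5])cc1>>COc1ccc(C[c:9]2[cH:4]cn[c:3](Br)[cH:5]2)cc1.[N:6]#[N:8]` two bonds form, C3-C5 and C4-C9, and two break, C3-N8 and N6-C4. What can be checked in the drawing alone? The six-membered ring of `Br[c:3]1nc[cH:4][n:6][n:8]1` holds three nitrogen atoms, N6 and N8 are bonded to each other, and C3 and C4 stand opposite each other in that ring. The alkyne `[CH:5]#[C:9]Cc1ccc(OC)cc1` has to bridge those two carbons through C5 and C9: C9 carries the methylene group with its aryl ring, and C5 carries a hydrogen. Bromine stays on C3, while N6 and N8 leave as dinitrogen, `N#N`. The new six-membered ring of `COc1ccc(Cc2ccnc(Br)c2)cc1` keeps one nitrogen atom.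

As drawn, from left to right, this step is a Diels-Alder reaction of a triazine or pyridazine with an alkyne in which dinitrogen leaves in the same kinetic step. From the saddle point the path followed at this level leads down to the aromatic ring and dinitrogen; at the bicyclic adduct's geometry, far below the saddle point, it crosses a nearly flat shelf, falling only a little, without stopping at a minimum: on this path cycloaddition and loss of dinitrogen are one step.

Two questions stay open. How high is the saddle point, and how much does that figure depend on the level used to compute it? Before any number is accepted, its origin has to be known. The saddle point and the minima on both sides were optimised at B3LYP-D3(BJ)/def2-SVP in gas phase, and every other level here is a single point on those geometries. Unless something else is named, an energy here is an electronic energy at B3LYP-D3(BJ)/def2-SVP in the gas phase and a barrier is counted from the separated molecules. The geometry's own level places the saddle point at a barrier of 17.1 kcal/mol above the separated molecules, in electronic energy at B3LYP-D3(BJ)/def2-SVP in the gas phase. For the whole step it has a reaction energy that comes to -103.3 kcal/mol between the separate, relaxed molecules of the two sides, in electronic energy at B3LYP-D3(BJ)/def2-SVP in the gas phase.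

What part of that barrier rests on the dispersion term? The answer needs the level that leaves the term out, which has a barrier of 28.5 kcal/mol above the separated molecules, in electronic energy at B3LYP/def2-SVP//B3LYP-D3(BJ)/def2-SVP in the gas phase. At B3LYP-D3(BJ)/def2-SVP, in electronic energy, the D3(BJ) dispersion term lowers the barrier, counted from the separated molecules, by 11.4 kcal/mol. Its counterpart for the whole step is a reaction energy that comes to -99.3 kcal/mol between the separate, relaxed molecules of the two sides, in electronic energy at B3LYP/def2-SVP//B3LYP-D3(BJ)/def2-SVP in the gas phase.

Next, what does a change of basis set alone do here? The saddle point now stands at a barrier of 20.3 kcal/mol above the separated molecules, in electronic energy at B3LYP-D3(BJ)/def2-TZVP//B3LYP-D3(BJ)/def2-SVP in the gas phase. In electronic energy in the gas phase, the change from B3LYP-D3(BJ)/def2-SVP to B3LYP-D3(BJ)/def2-TZVP//B3LYP-D3(BJ)/def2-SVP raises the barrier, counted from the separated molecules, by 3.2 kcal/mol. The whole step comes out with a reaction energy that comes to -102.5 kcal/mol between the separate, relaxed molecules of the two sides, in electronic energy at B3LYP-D3(BJ)/def2-TZVP//B3LYP-D3(BJ)/def2-SVP in the gas phase.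

And a change of functional alone? This time the calculation has a barrier of 13.9 kcal/mol above the separated molecules, in electronic energy at PBE0-D3(BJ)/def2-SVP//B3LYP-D3(BJ)/def2-SVP in the gas phase. In electronic energy in the gas phase, the change from B3LYP-D3(BJ)/def2-SVP to PBE0-D3(BJ)/def2-SVP//B3LYP-D3(BJ)/def2-SVP lowers the barrier, counted from the separated molecules, by 3.2 kcal/mol. Across the whole step there is a reaction energy that comes to -104.7 kcal/mol between the separate, relaxed molecules of the two sides, in electronic energy at PBE0-D3(BJ)/def2-SVP//B3LYP-D3(BJ)/def2-SVP in the gas phase.

Two levels remain, and each differs from the geometry's own in both functional and basis set. What does the first of them say? It gives a barrier of 23.8 kcal/mol above the separated molecules, in electronic energy at ωB97X-D/def2-TZVP//B3LYP-D3(BJ)/def2-SVP in the gas phase. In electronic energy in the gas phase, the change from B3LYP-D3(BJ)/def2-SVP to ωB97X-D/def2-TZVP//B3LYP-D3(BJ)/def2-SVP raises the barrier, counted from the separated molecules, by 6.7 kcal/mol. For the whole step it has a reaction energy that comes to -104.3 kcal/mol between the separate, relaxed molecules of the two sides, in electronic energy at ωB97X-D/def2-TZVP//B3LYP-D3(BJ)/def2-SVP in the gas phase.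

The last level still has to be heard, and it gives a barrier of 20.7 kcal/mol above the separated molecules, in electronic energy at ωB97M-V/def2-TZVP//B3LYP-D3(BJ)/def2-SVP in the gas phase. In electronic energy in the gas phase, the change from B3LYP-D3(BJ)/def2-SVP to ωB97M-V/def2-TZVP//B3LYP-D3(BJ)/def2-SVP raises the barrier, counted from the separated molecules, by 3.6 kcal/mol. Its figure for the whole step is a reaction energy that comes to -104.9 kcal/mol between the separate, relaxed molecules of the two sides, in electronic energy at ωB97M-V/def2-TZVP//B3LYP-D3(BJ)/def2-SVP in the gas phase.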